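Bonds to sort out in `C[C:3](C)=[O+:1][O-:5].CC(C)[OH:6]>>CC(C)[O:6][C:3](C)(C)[O:1][OH:5]`: C3-O6 and O5-H6 have to form, and O6-H6 has to break. That makes two forming bonds and one breaking bond as drawn, and H6 is the atom that changes partner, moving from O6 to O5.

Left side first. In `C[C:3](C)=[O+:1][O-:5]`, C3 carries two methyl groups and is doubly bonded to O1. O1 carries the formal positive charge and is singly bonded to O5, which carries the formal negative charge. The other molecule, `CC(C)[OH:6]`, is the alcohol: O6 holds H6 and a carbon with two methyl groups.

Right side next. The drawing of `CC(C)[O:6][C:3](C)(C)[O:1][OH:5]` has no formal charges left. C3 now holds O1, O6 and its two methyl groups, all by single bonds. O1 and O5 are still joined, and O5 ends in H6. C3-O1 drops to a single bond. The methyl groups on C3 and the carbon on O6 look the same on both sides. So the alcohol oxygen ends up on C3, and its hydrogen ends up on the outer oxygen of the chain.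

As drawn, from left to right, this step is a gas-phase addition of the O-H bond of a single water or alcohol molecule across a carbonyl oxide.

Ground rules for these notes. Barriers are counted from the complex of the two partners; unless something else is named they are given in electronic energy, in the gas phase, at B3LYP-D3(BJ)/def2-SVP. The bond orders are of Wiberg's kind, in the IAO basis.

Watch C3-O6, O5-H6 and O6-H6 here: at 24% of the stretch of the path in which the bonds change the electronic energy at B3LYP-D3(BJ)/def2-SVP in the gas phase is 8.0 kcal/mol above the complex of the two partners, with C3-O6 at 2.13 Å (bond order 0.22), O5-H6 at 1.55 Å (0.21), O6-H6 at 1.03 Å (0.67).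

Where does the transition state lie on this stretch? The transition state comes at 35% of the stretch of the path in which the bonds change.

How high is that point? The calculation gives a barrier of 8.7 kcal/mol in electronic energy above the complex of the two partners at B3LYP-D3(BJ)/def2-SVP in the gas phase. Beside it stands a barrier of 8.1 kcal/mol in electronic energy above the complex of the two partners at ωB97M-V/def2-TZVP//B3LYP-D3(BJ)/def2-SVP in the gas phase.

How far have the three bonds moved at the top, as a group? The three forming and breaking bonds have made 28% of their change in bond order at the transition state, on average: by that measure (under 40% early, over 60% late) it is early; where it lies on the way, in per cent of the stretch, is another measure.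

And the hydrogen transfer: do O5-H6 and O6-H6 change one after the other, or as a pair? Along the path O5-H6 and O6-H6 change together.

At what point of the stretch is each of the three bonds halfway? C3-O6 is half changed at 45% of the stretch of the path in which the bonds change, O5-H6 is half changed at 44% of that stretch, and O6-H6 is half changed at 44% of that stretch.

The path runs in one stage.

Back to C3-O6, O5-H6 and O6-H6 once more: at 95% of the stretch of the path in which the bonds change the electronic energy at B3LYP-D3(BJ)/def2-SVP in the gas phase is 21.5 kcal/mol below the complex of the two partners, with C3-O6 at 1.46 Å (bond order 0.91), O5-H6 at 0.98 Å (0.79), O6-H6 at 1.79 Å (0.08).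

At 95% of that stretch the path is not yet at its end: the energy there lies 4.0 kcal/mol above the minimum at the product end of the path. The step has a -25.5 kcal/mol reaction energy in electronic energy between the minima at the two ends of the path at B3LYP-D3(BJ)/def2-SVP in the gas phase.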